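What can be read off the drawing alone? The reactant `C/[C:7](N)=[C:1](/O)[N:4]=[CH2:6]` is a chain of four reacting atoms: C7, C1, N4 and C6. C7 bears a methyl group and an amino group, C1 bears a hydroxy group, N4 has only its two neighbours in the chain, and C6 is a plain methylene end. The product `C[C@:7]1(N)[CH2:6][N:4]=[C:1]1O` is a ring of four atoms. C7-C6 forms and closes that ring. C1-C7 drops to a single bond, C1-N4 rises to a double bond, and C6-N4 drops to a single bond. C7 ends up with four different neighbours and becomes a stereocentre.

What would one guess from this much? The forecaster reasoned that a single new bond with none broken should mean one event through one transition state, without an intermediate. It reasoned that the small unsaturated ring should be costly to build, so the closure was expected to run against the energy. The forecaster inferred that the transition state would therefore lie late, with the ring close to made. In the forecaster's view the amino and hydroxy groups would support the open chain rather than the ring, and the methyl group on C7 was expected to make that end harder to bond. The forecaster concluded that the barrier should be high.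

Before any number can be weighed, its terms have to be known: energies are given in electronic energy at B3LYP-D3(BJ)/def2-SVP in the gas phase, unless something else is named, and a barrier is counted from the minimum at the reactant end of the path. Bond progress needs a yardstick as well: the bond orders are of Wiberg's kind, in the IAO basis.

Where do the two chain ends stand when the bond changes set in? The calculation gives that at 2% of the stretch of the path in which the bonds change the electronic energy at B3LYP-D3(BJ)/def2-SVP in the gas phase is 18.9 kcal/mol above the minimum at the reactant end of the path, with C7-C6 at 2.57 Å (bond order 0.16).

Where on this stretch does the top of the path lie? By the calculation, the transition state comes at 40% of the stretch of the path in which the bonds change. On that placement, the blind forecast that the transition state would be late does not hold: judged by how far the bond changes have come, the transition state is central.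

How high is the top? The calculation gives a 30.7 kcal/mol barrier in electronic energy above the minimum at the reactant end of the path at B3LYP-D3(BJ)/def2-SVP in the gas phase. A second functional on the same geometries gives a 29.1 kcal/mol barrier in electronic energy above the minimum at the reactant end of the path at ωB97M-V/def2-TZVP//B3LYP-D3(BJ)/def2-SVP in the gas phase. As for the height, the blind forecast of 40.0 kcal/mol for the barrier in electronic energy above the minimum at the reactant end of the path at B3LYP-D3(BJ)/def2-SVP in the gas phase came out 9.3 kcal/mol too high.

How far along is the new bond once the top has been passed? According to the calculation, C7-C6 reaches half of its change at 45% of the stretch of the path in which the bonds change.

What remains to look at is the ring on the product side, again through the distance between C7 and C6. There the calculation shows that at 76% of the stretch of the path in which the bonds change the electronic energy at B3LYP-D3(BJ)/def2-SVP in the gas phase is 18.6 kcal/mol above the minimum at the reactant end of the path, with C7-C6 at 1.79 Å (bond order 0.82).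

Is there any pause on the way, any second act? On the shape of the path, the blind forecast that the path would run in one stage holds: the path runs in one stage.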